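On seeing the structures, the forecaster thought of a dipole adding across an alkene to close a new ring. The drawn molecules allow that reading. Partner A is `[O-:2][N+:3]#[C:4]Cl`, which bears O2, N3 and C4, and partner B is `C=CCN1C(=O)[CH:9]=[CH:6]C1=O`, which bears C6 and C9. In partner A the chlorine sits on C4, N3 carries the formal positive charge and O2 the formal negative one. In partner B the atoms C9 and C6 are the two alkene carbons of a five-membered imide ring, each next to a carbonyl group, and the ring nitrogen carries an allyl group. In the product, `C=CCN1C(=O)[C@H:9]2[C:4](Cl)=[N:3][O:2][C@H:6]2C1=O`, C4-C9 and O2-C6 are new bonds, C4-N3 drops to a double bond and C9-C6 drops to a single bond. The reacting atoms O2, N3, C4, C9 and C6 make up a ring of five atoms.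

The forecaster mistook the carbon end of the dipole for its more nucleophilic terminus, which in a nitrile oxide is the oxygen, and so took the carbon end to be the more reactive one. It reasoned that the two carbonyl groups should make both alkene carbons electrophilic, so that the carbon-carbon contact would be the tighter of the two at the saddle point. On the same mistaken view of the dipole, the oxygen end was thought to be the less willing partner, so the carbon-oxygen distance should be the longer one. For the barrier, the forecaster argued that additions of this kind to activated alkenes should be easy and should release energy. It expected the loss of entropy within the complex and the thermal corrections to add to the free-energy barrier. Both forming bonds would still be stretched well beyond their final lengths, and the alkene should be only partly pyramidalised. From this the forecaster concluded that the transition state would be early.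

The geometry of the saddle point comes first. The optimised structure has C4-C9 at 2.25 Å at the transition state, against C4-C9 at 1.51 Å at the product end of the path. The blind forecast of 2.22 Å for C4-C9 at the transition state is 0.03 Å shorter than the calculated value and counts as a hit. At the other end of the dipole the same structure shows O2-C6 at 2.38 Å, and the finished ring has O2-C6 at 1.45 Å at the product end of the path. For this second distance, the blind forecast of 2.42 Å for O2-C6 at the transition state is 0.04 Å longer than the calculated value and counts as a hit. The stationary point carries a single imaginary frequency of 360i cm-1, and of the stretching of the two forming bonds in the imaginary mode, C4-C9 makes up 67%. As to the course of the path, the path runs in one stage.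

How much bonding do these distances hold? A convention is needed here: the bond orders are of Wiberg's kind, in the IAO basis and the charges are IAO charges, at B3LYP-D3(BJ)/def2-SVP. For the two new contacts, the bond order of C4-C9 at the transition state, 0.25, is larger than that of O2-C6, 0.19. The bonds already present in the partners show a C4-N3 bond order of 2.06 at the transition state, a C9-C6 bond order of 1.61 and an O2-N3 bond order of 1.42. Expressed as progress, on average the two forming bonds stand at 22% of their change in bond order. On the position of the saddle point along the path, the blind forecast that the transition state would be early holds: the transition state is early.

The flow of electrons between the two molecules can be read from their frontier orbitals and charges. Of the two possible pairings, the gap from the HOMO of partner A to the LUMO of partner B at B3LYP-D3(BJ)/def2-SVP, 4.4 eV, is smaller than the gap from the HOMO of partner B to the LUMO of partner A at B3LYP-D3(BJ)/def2-SVP, 6.9 eV. In the charges, partner A has given up 0.04 e of charge at the transition state. On the oxygen terminus the analysis finds a charge of -0.37 e on O2 at the reactant end of the path and a charge of -0.28 e on O2 at the transition state.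

The energies remain, and they need their convention: energies are given in free energy (harmonic, 1 atm) at PBE0-D3(BJ)/def2-TZVP//B3LYP-D3(BJ)/def2-SVP in the gas phase, unless something else is named, and a barrier is counted from the complex of the two partners. Bringing each molecule into its saddle-point shape has a price, and the electronic distortion energy of partner A at B3LYP-D3(BJ)/def2-SVP in the gas phase, 12.4 kcal/mol, is larger than that of partner B, 3.1 kcal/mol. Against this cost stands an electronic interaction energy of -15.7 kcal/mol between the two distorted partners at the transition state at B3LYP-D3(BJ)/def2-SVP in the gas phase. The resulting climb from the free molecules is a barrier of -0.1 kcal/mol in electronic energy above the separated molecules at B3LYP-D3(BJ)/def2-SVP in the gas phase. Ring closure ends with a reaction energy in free energy (harmonic, 1 atm) between the minima at the two ends of the path at PBE0-D3(BJ)/def2-TZVP//B3LYP-D3(BJ)/def2-SVP in the gas phase that comes to -44.9 kcal/mol. Between these two minima the saddle point stands as a barrier of 10.4 kcal/mol in free energy (harmonic, 1 atm) above the complex of the two partners at PBE0-D3(BJ)/def2-TZVP//B3LYP-D3(BJ)/def2-SVP in the gas phase. The blind forecast of 16.0 kcal/mol for the barrier in free energy (harmonic, 1 atm) above the complex of the two partners at PBE0-D3(BJ)/def2-TZVP//B3LYP-D3(BJ)/def2-SVP in the gas phase lies 5.6 kcal/mol over the calculated value.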